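In `C[C:8](=[O:10])[C:7](c1ccco1)=[C:6]=[O:4].C[C:2]#[CH:9]>>C[c:8]1[o:10][c:2](C)[cH:9][c:6](=[O:4])[c:7]1-c1ccco1`, the bonds to be made are O10-C2 and C6-C9, and the drawing marks none as broken. As drawn, from left to right, this step is a [4+2] cycloaddition of an alpha-oxoketene with an alkyne to a 4H-pyran-4-one. The left side holds two molecules. One is a ketene with its central carbon at C6 and its oxygen at O4; a furyl group stands on C7, and beside it stands an acetyl group whose carbonyl carbon is C8 and whose carbonyl oxygen is O10. The other is propyne, in which C2 carries the methyl group and C9, the alkyne end, carries a hydrogen. The right side holds one molecule, a six-membered ring with one oxygen among its members. Four ring atoms come from the ketene, namely O10, C8, C7 and C6, and two come from propyne, namely C2 and C9. The acetyl oxygen O10 becomes the ring oxygen through its new bond to C2, the methyl-bearing alkyne carbon. The ketene centre C6 forms its new bond to C9, the alkyne carbon bearing the hydrogen, and becomes the ring carbonyl carbon, with O4 as its oxygen. O10-C8 drops to a single bond, and C8-C7 rises to a double bond. C7-C6 drops to a single bond, and C2-C9 goes from a triple bond to a double bond. The class is one in which two molecules become one; everything here is at B3LYP-D3(BJ)/def2-SVP in the gas phase, the geometries and harmonic frequencies too; each reaction energy is the difference between the separate, relaxed molecules of the two sides: what the product side has, less what the reactant side has. The electronic reaction energy of this step, -67.2 kcal/mol, becomes -61.5 kcal/mol with zero-point energy: the correction amounts to +5.7 kcal/mol. Zero-point energy is what vibrations hold even at absolute zero; where two molecules join, part of their translation and rotation turns into new vibrations, which add to the product side's zero-point energy. Over all 22,029 computed steps in which two molecules become one, whatever their class, none larger than 28 non-hydrogen atoms, the median correction is +4.5 kcal/mol, four in five from +3.4 kcal/mol to +5.6 kcal/mol; for a similar step of a class not counted here: add 4.5 kcal/mol to its electronic reaction energy; margin 1.1 kcal/mol. That margin comes from the classes counted, most of them cycloadditions, and holds less often outside them. The 277 steps counted for this class have their median correction at +5.6 kcal/mol, and four in five of the corrections lie between +5.1 kcal/mol and +6.2 kcal/mol; this step's own correction lies inside that range. The class's rule gives a further step's reaction energy with zero-point energy as its electronic reaction energy plus 5.6 kcal/mol, give or take 0.6 kcal/mol, as far as that range reaches from the median; both margins are on the correction between the two kinds of energy, neither on the level's own error. For this step the count of molecules alone leads to -62.7 kcal/mol, the calculation to -61.5 kcal/mol: a gap of 1.2 kcal/mol, outside the count's margin of 1.1 kcal/mol. With the class's median instead, -67.2 kcal/mol plus 5.6 kcal/mol makes -61.6 kcal/mol, 0.1 kcal/mol away from the computed -61.5 kcal/mol, inside the class's margin of 0.6 kcal/mol; of the two the class's rule lands nearer. On the same geometries the more reliable ωB97M-V/def2-TZVP gives this step an electronic reaction energy of -59.9 kcal/mol.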